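`F[C:3](F)(F)[S@+:4]([CH2-:2])[CH2:6][CH3:8]`

The bonds to be made and broken are H8-C2, which forms, and H8-C8 and C6-S4, which break, in this reaction: `F[C:3](F)(F)[S@+:4]([CH2-:2])[CH2:6][CH3:8]>>F[C:3](F)(F)[S:4][CH3:2].[CH2:6]=[CH2:8]`. The step drawn here, read from left to right, is an alpha',beta elimination of a free sulfonium ylide over five centres, the ylide carbon taking the beta hydrogen, giving an alkene and a sulfide. The reactant is a sulfonium ylide in which S4 bears a formal positive charge and three carbons: the methylene C2 with its formal negative charge, C3 of the trifluoromethyl group, and C6 of an ethyl group. The methyl end of that ethyl group is C8, and H8 is one of its hydrogens. At the saddle point, C2, S4, C6, C8 and H8 form a five-membered ring, and C3 lies outside it. C8-C6 rises to a double bond, giving ethene. In the sulfide, C2 is now a methyl carbon, and neutral S4 bears only C2 and C3.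

Harmonic frequencies, geometries and energies all come from B3LYP-D3(BJ)/def2-SVP, gas phase; both barriers are heights above the reactant at its lowest located minimum; throughout this class one molecule passes through the saddle point. The zero-point energy is the vibrational energy left at absolute zero; the saddle point's share less the starting point's is added to the electronic barrier. In electronic energy the barrier is 13.3 kcal/mol, with zero-point energy 11.0 kcal/mol: this step's correction comes to -2.3 kcal/mol. The class is counted over 62 steps: their median correction is -2.2 kcal/mol, and four in five of them fall between -2.4 kcal/mol and -1.9 kcal/mol; the step told here lies inside that range. The electronic barrier of a further step, lowered by 2.2 kcal/mol, estimates the barrier with zero-point energy; the margin, 0.3 kcal/mol, was enough for at least four in five counted steps. Checked on this step itself: 11.1 kcal/mol from the rule, 11.0 kcal/mol from the calculation, a distance of 0.1 kcal/mol, inside the margin. This step's electronic barrier is better taken from ωB97M-V/def2-TZVP, which on the same geometries gives 21.9 kcal/mol.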